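`CC[CH:6]=[N+:2]=[N-:4].CCO[C:9]#[CH:1]`

Question: when the group on C6 of a diazo compound is varied in its addition to an alkyne bearing an ethoxy group, what happens to the barrier, and which other quantities change along with it?

In the ethyl member, `CC[CH:6]=[N+:2]=[N-:4].CCO[C:9]#[CH:1]>>CCO[C:9]1=[CH:1][N:4]=[N:2][C@H:6]1CC`, the diazo carbon C6 carries one hydrogen and the ethyl group. C6 is bonded to the central nitrogen N2, and N4 is the terminal nitrogen. The partner in all four members is `[CH:1]#[C:9]OCC`, where C9 carries the ethoxy group and C1 carries a hydrogen. Two bonds form in the same step, C6-C9 and N4-C1. At the transition state the reacting atoms form a ring of five atoms. C6-N2 drops to a single bond, and the product `CCO[C:9]1=[CH:1][N:4]=[N:2][C@H:6]1CC` has C9 and C1 joined by a double bond in its ring.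

Only the group on C6 differs, and it sits directly on an atom that takes up a new bond. The other members start from `C[CH:6]=[N+:2]=[N-:4]` (methyl), `COC(=O)[CH:6]=[N+:2]=[N-:4]` (methoxycarbonyl) and `CC(=O)[CH:6]=[N+:2]=[N-:4]` (acetyl). As drawn, they fall into two pairs. Ethyl and methyl attach C6 to a saturated carbon, while methoxycarbonyl and acetyl attach C6 to a carbonyl carbon.

The forecaster reasoned that the ethoxy oxygen would push electrons into the triple bond. It argued that the alkyne would act as donor and the diazo compound as acceptor. A carbonyl group on C6 should lower the empty orbital of the dipole and with it the barrier. The forecaster judged that a ketone would pull harder than an ester, because the ester oxygen would donate back into its carbonyl. Alkyl groups should do the opposite, and the forecaster reasoned that ethyl would sit slightly above methyl as the stronger donor. The barriers should therefore rise from acetyl through methoxycarbonyl and methyl to ethyl.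

How high are the barriers? The setting, unless another is named: electronic energy, ωB97M-V/def2-TZVP//B3LYP-D3(BJ)/def2-SVP, the gas phase, with a barrier measured from the separated molecules. The blind forecast that the barriers would rise in the order the acetyl member, the methoxycarbonyl member, the methyl member and the ethyl member does not hold: in rising order of the barrier in electronic energy above the separated molecules at ωB97M-V/def2-TZVP//B3LYP-D3(BJ)/def2-SVP in the gas phase: the ethyl member, 12.3 kcal/mol, and the methyl member, 12.5 kcal/mol, about the same; the acetyl member, 19.2 kcal/mol, and the methoxycarbonyl member, 19.3 kcal/mol, about the same. Across the series the calculation spans a range of 7.0 kcal/mol between the lowest and the highest value of the barrier in electronic energy above the separated molecules at ωB97M-V/def2-TZVP//B3LYP-D3(BJ)/def2-SVP in the gas phase in the series. Beside it stands a range of 6.2 kcal/mol between the lowest and the highest value of the barrier in electronic energy above the separated molecules at B3LYP-D3(BJ)/def2-SVP in the gas phase in the series.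

Start the search for a companion quantity with the reaction energy. In rising order of the reaction energy in electronic energy between the separate, relaxed molecules of the two sides at ωB97M-V/def2-TZVP//B3LYP-D3(BJ)/def2-SVP in the gas phase: the ethyl member, -68.9 kcal/mol, and the methyl member, -68.4 kcal/mol, about the same; the methoxycarbonyl member, -56.6 kcal/mol, and the acetyl member, -56.1 kcal/mol, about the same. Does the reaction energy go along with the barrier here?

Among the four members, in every pair that differs in both, the lower barrier in electronic energy above the separated molecules at ωB97M-V/def2-TZVP//B3LYP-D3(BJ)/def2-SVP in the gas phase goes with the lower reaction energy between the separate, relaxed molecules of the two sides.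

The next quantity is the charge on the reacting atoms. The charges are IAO charges and the bond orders are of Wiberg's kind, in the IAO basis, at B3LYP-D3(BJ)/def2-SVP. In rising order of the charge on C6 at the transition state: the acetyl member, -0.19 e, and the methoxycarbonyl member, -0.18 e, about the same; the ethyl member, -0.13 e, and the methyl member, -0.13 e, about the same. Does the charge on C6 go along with the barrier here?

Among the four members, in every pair that differs in both, the lower barrier in electronic energy above the separated molecules at ωB97M-V/def2-TZVP//B3LYP-D3(BJ)/def2-SVP in the gas phase goes with the less negative charge on C6 at the transition state.

The terminal nitrogen N4 comes next. In rising order of the charge on N4 at the transition state: the ethyl member, -0.09 e, and the methyl member, -0.09 e, about the same; the acetyl member, -0.03 e, and the methoxycarbonyl member, -0.03 e, about the same. And the charge on N4?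

Among the four members, in every pair that differs in both, the lower barrier in electronic energy above the separated molecules at ωB97M-V/def2-TZVP//B3LYP-D3(BJ)/def2-SVP in the gas phase goes with the more negative charge on N4 at the transition state.

On the alkyne side, the two reacting carbons carry 0.11 e on C9 at the transition state of the methyl member and -0.37 e on C1. The same two carbons carry 0.12 e on C9 at the transition state of the acetyl member and -0.35 e on C1.

How far have the new bonds come at the saddle point? The transition state is early in all four members. C6-C9 has made 29% of its change in bond order at the transition state of the ethyl member, and N4-C1 has made 18% of its change in bond order. C6-C9 has made 31% of its change in bond order at the transition state of the acetyl member, and N4-C1 has made 24% of its change in bond order.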